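Start with the drawing and trust nothing else yet. `[CH:8]#[N+:1][NH-:4].c1cc(C[C:6]#[CH:2])co1>>c1cc(C[c:6]2[cH:8][n:1][nH:4][cH:2]2)co1` The partner on the left is an open chain of three heavy atoms. C8 is a terminal carbon with one hydrogen, joined by a triple bond to N1. N1 carries the formal positive charge and is joined to N4, which carries one hydrogen and the formal negative charge. The partner on the right is an alkyne. Its terminal carbon, C2, bears one hydrogen, and its inner carbon, C6, bears a methylene group. That methylene links C6 to a furan ring, at a ring carbon one removed from the oxygen.

Two bonds must form, C8-C6 and N4-C2, so C8, N1, N4, C2 and C6 close a ring. On the right of the drawing, the formal charges on N1 and N4 are gone. N4 keeps its hydrogen, C8 and C2 keep theirs, and the methylene still links the new ring to the furan ring, which is drawn alike on both sides.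

As drawn, from left to right, this step is a 1,3-dipolar cycloaddition of a nitrile imine to an alkyne.

A name on a step is still no measurement. The drawing gives neither a height nor a position for the summit of the climb, and both have to be asked of the calculation. The terms of the count come before any number. Unless something else is named, barriers are counted from the complex of the two partners and given in electronic energy, in the gas phase, at B3LYP-D3(BJ)/def2-SVP. The charges are IAO charges and the bond orders are of Wiberg's kind, in the IAO basis.

Where on the path does the transition state stand? The transition state is reached at 21% of the stretch of the path in which the bonds change.

And how high is it, for a sceptic who wants the figure from two methods? It comes to a 14.4 kcal/mol barrier at B3LYP-D3(BJ)/def2-SVP in the gas phase, in electronic energy, above the complex of the two partners. Beside it stands a 15.1 kcal/mol barrier at ωB97M-V/def2-TZVP//B3LYP-D3(BJ)/def2-SVP in the gas phase, in electronic energy, above the complex of the two partners.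

How much of their change in bond order have the two forming bonds made at that summit? The two forming bonds have made 17% of their change in bond order at the transition state, on average: by that measure (under 40% early, over 60% late) it is early; where it lies on the way, in per cent of the stretch, is another measure. Along the path the bonds change in one stage.

The atom pairs themselves deserve a direct check: how wide are the gaps between C8 and C6, and between N4 and C2? 25% of the way along the stretch of the path in which the bonds change, the electronic energy at B3LYP-D3(BJ)/def2-SVP in the gas phase lies 14.2 kcal/mol above the complex of the two partners; C8-C6 measures 2.27 Å (bond order 0.28), N4-C2 measures 2.39 Å (0.25).

And what do the same two pairs show at the close of the stretch? 99% of the way along that stretch, the energy lies at -92.0 kcal/mol; C8-C6 measures 1.44 Å (bond order 1.25), N4-C2 measures 1.45 Å (1.19).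

The path goes on beyond the point at 99% of that stretch: the energy there is still 9.8 kcal/mol above the minimum at the product end of the path. The step as a whole has a reaction energy of -101.8 kcal/mol at B3LYP-D3(BJ)/def2-SVP in the gas phase, in electronic energy, between the minima at the two ends of the path.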